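Let us start with what is drawn. The dipole `CC(=O)[CH:5]=[N+:1]=[N-:3]` carries an acetyl group on C5, and C5 is joined to N1, which is joined to the terminal N3. The alkene `CC[C:2](C)=[CH2:4]` has a methyl and an ethyl group on C2, while C4 is a plain methylene end. In the product `CC[C@:2]1(C)[C@@H:5](C(C)=O)[N:1]=[N:3][CH2:4]1` a ring of five atoms is closed. C5-C2 forms and N3-C4 forms, and C2-C4 and C5-N1 each drop to a single bond. So C2 ends up with four carbon neighbours, right next to the carbon that bears the acetyl group.

What would one say with no computer at hand? The forecaster reasoned that the acetyl group makes the dipole poor in electrons, and it reasoned that an alkene with only alkyl groups would be a middling match for it. The forecaster thought that joining C5 to the substituted end C2 would delay the payoff of the new carbon-carbon bond. It also expected the loss of conjugation between acetyl group and diazo unit to cost something on the way up. For the reaction energy the forecaster argued that two new sigma bonds should outweigh the pi bonding that is spent, and it expected the lost conjugation to trim that release somewhat.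

Now we need a convention: barriers are counted from the separated molecules; unless something else is named they are given in electronic energy, in the gas phase, at ωB97M-V/def2-TZVP//B3LYP-D3(BJ)/def2-SVP. For our saddle point the calculation gives a barrier in electronic energy above the separated molecules at ωB97M-V/def2-TZVP//B3LYP-D3(BJ)/def2-SVP in the gas phase that comes to 21.9 kcal/mol. The blind forecast of 23.0 kcal/mol for the barrier in electronic energy above the separated molecules at ωB97M-V/def2-TZVP//B3LYP-D3(BJ)/def2-SVP in the gas phase lies 1.1 kcal/mol over the calculated value and counts as a hit. Across the whole step we find a -30.0 kcal/mol reaction energy in electronic energy between the separate, relaxed molecules of the two sides at ωB97M-V/def2-TZVP//B3LYP-D3(BJ)/def2-SVP in the gas phase. On that energy, the blind forecast of -32.0 kcal/mol for the reaction energy in electronic energy between the separate, relaxed molecules of the two sides at ωB97M-V/def2-TZVP//B3LYP-D3(BJ)/def2-SVP in the gas phase lies 2.0 kcal/mol under the calculated value and counts as a hit.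

From where do we count? If we take the other zero, the same saddle point has a barrier in electronic energy above the complex of the two partners at ωB97M-V/def2-TZVP//B3LYP-D3(BJ)/def2-SVP in the gas phase that comes to 27.1 kcal/mol.

Next we keep the geometries and change the level: the barrier in electronic energy above the separated molecules in the gas phase, always with the saddle point and the minima on both sides as optimised at B3LYP-D3(BJ)/def2-SVP, comes to 17.3 kcal/mol at B3LYP-D3(BJ)/def2-SVP, 21.2 kcal/mol at ωB97X-D/6-311+G(d,p), 24.0 kcal/mol at ωB97X-D/def2-TZVP and 21.9 kcal/mol at ωB97M-V/def2-TZVP. Against the geometry's own level, set against B3LYP-D3(BJ)/def2-SVP, ωB97X-D/def2-TZVP//B3LYP-D3(BJ)/def2-SVP raises the barrier, counted from the separated molecules, by 6.7 kcal/mol, both in electronic energy in the gas phase.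

The medium comes at the end. For the polar case, going from the gas phase to the SMD (solvation model based on density) continuum model of acetonitrile at B3LYP-D3(BJ)/def2-SVP, in electronic energy, raises the barrier, counted from the separated molecules, by 1.2 kcal/mol. And for the other solvent, going from the gas phase to the SMD (solvation model based on density) continuum model of toluene at B3LYP-D3(BJ)/def2-SVP, in electronic energy, raises the barrier, counted from the separated molecules, by 1.1 kcal/mol.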